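Look at the reactant with me, `N[C:1]1=[C:7](O)C[C:3](=O)[CH2:9]1`, and see what sits on the reacting atoms. It is a ring of five carbons. C1 carries the amino group and is drawn with a double bond to C7, which carries the hydroxyl group. C3 is the carbonyl carbon. C9 is the methylene carbon that links C1 and C3, and an unlabelled methylene links C7 and C3 on the other side of the ring. Now the product, `N[C:1]([C:7]1(O)C[C:3]1=O)=[CH2:9]`. What has to happen? C7-C3 forms and C9-C3 breaks. C9-C1 rises to a double bond and C7-C1 drops to a single bond. C7, C3 and the unlabelled methylene end up in a ring of three carbons that keeps the carbonyl group, and C9 ends up as a terminal methylene. The reacting atoms C1, C7, C3 and C9 make a ring of four atoms at the transition state.

What would you say from the drawings alone? The forecaster reasoned that the amino group conjugates through the double bond toward the carbonyl group in the reactant and that this conjugation would be lost in the product, but that premise is mistaken: a saturated methylene on each side cuts the reactant's carbonyl group off from the double bond. The forecaster thought the small carbonyl-bearing ring would cost energy as well, so the step should be strongly uphill. From that the forecaster inferred that the transition state would be late. On the sequence, the forecaster pictured C9-C3 stretching first, with allylic character expected over C9, C1 and C7 under the help of the amino group. Only then would C3 swing over to C7 and close the small ring, so the path should run as a breaking stage and then a forming stage through a single transition state. The forecaster also judged the shift to be formally forbidden and expected a high barrier.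

Now walk the path. Two conventions come before any number. For the energies, what follows is electronic energy at B3LYP-D3(BJ)/def2-SVP in the gas phase wherever nothing else is named, with each barrier counted from the minimum at the reactant end of the path. For the bonds, the bond orders are of Wiberg's kind, in the IAO basis.

Where do C3 and its two partners stand near the start of the stretch? The calculation gives that at 1% of the stretch of the path in which the bonds change the electronic energy at B3LYP-D3(BJ)/def2-SVP in the gas phase is 15.8 kcal/mol above the minimum at the reactant end of the path, with C7-C3 at 2.19 Å (bond order 0.07), C9-C3 at 1.54 Å (0.93).

Next, look for the top. The calculation gives a 68.1 kcal/mol barrier in electronic energy above the minimum at the reactant end of the path at B3LYP-D3(BJ)/def2-SVP in the gas phase. On the same geometries it gives a 70.7 kcal/mol barrier in electronic energy above the minimum at the reactant end of the path at ωB97M-V/def2-TZVP//B3LYP-D3(BJ)/def2-SVP in the gas phase. On the height: the blind forecast of 55.0 kcal/mol for the barrier in electronic energy above the minimum at the reactant end of the path at B3LYP-D3(BJ)/def2-SVP in the gas phase lies 13.1 kcal/mol under the calculated value.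

Where on the path does that top lie? According to the calculation, the transition state comes at 78% of the stretch of the path in which the bonds change. On the position: the blind forecast that the transition state would be late holds: judged by how far the bond changes have come, the transition state is late.

How far has each of the two bonds at C3 come there? In the calculation, C9-C3 and C7-C3 are about equally far along at the transition state. On the sequence: the blind forecast that C9-C3 would change before C7-C3 along the path stays open: the calculation does not settle it. On the shape of the path: the forecast that the path would run in two stages does not hold: along the path the bonds change in one stage.

Finally, look at the same two bonds near the product end, where the calculation gives that at 98% of the stretch of the path in which the bonds change the electronic energy at B3LYP-D3(BJ)/def2-SVP in the gas phase is 57.0 kcal/mol above the minimum at the reactant end of the path, with C7-C3 at 1.51 Å (bond order 0.85), C9-C3 at 2.56 Å (0.09).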